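Which groups sit at the reacting atoms can be read from the drawing, `[N-:5]=[N+:2]=[O:7].C[Si](C)(C)OC[C:8]#[CH:6]>>C[Si](C)(C)OC[c:8]1[o:7][n:2][n:5][cH:6]1`: a methylene group on C8 and a hydrogen on C6, with the two ends O7 and N5 of the other molecule bearing no further group. As drawn, from left to right, this step is a 1,3-dipolar cycloaddition of nitrous oxide to an alkyne. On the left stand two molecules. `[N-:5]=[N+:2]=[O:7]` is an open chain of three atoms, O7, N2 and N5, joined by two double bonds, with a formal positive charge on N2 and a formal negative charge on N5. `C[Si](C)(C)OC[C:8]#[CH:6]` is a trimethylsilyl ether: C8 and C6 share a triple bond, C6 is the terminal carbon, and the methylene group on C8 is linked through an oxygen atom to a silicon atom bearing three methyl groups. On the right stands one molecule, `C[Si](C)(C)OC[c:8]1[o:7][n:2][n:5][cH:6]1`, a neutral five-membered ring of O7, N2, N5, C6 and C8. Two bonds are new on the product side: O7-C8, which joins the oxygen end to the carbon bearing the silyl ether chain, and N5-C6, which joins the nitrogen end to the carbon bearing hydrogen. The drawing shows no bond gone. The formal charges on N2 and N5 have no counterpart in the product. The comparison is of electronic energies in the gas phase; reaction energies are differences between the separate, relaxed molecules of the two sides; the two levels differ in how the energy is computed, not in the structures: the geometries are those of B3LYP-D3(BJ)/def2-SVP. This step's reaction energy reads -47.2 kcal/mol at B3LYP-D3(BJ)/def2-SVP and -41.7 kcal/mol at B3LYP-D3(BJ)/def2-TZVP; that is a shift of +5.5 kcal/mol. Among the 119 steps counted for this class, the median shift is +5.8 kcal/mol, with eight of ten between +5.3 kcal/mol and +6.3 kcal/mol; among those counted, this step lies inside that span. Given a further step of the class, the reaction energy at B3LYP-D3(BJ)/def2-TZVP is estimated as the one at B3LYP-D3(BJ)/def2-SVP plus 5.8 kcal/mol, with a margin of 0.5 kcal/mol, that span's farthest reach from its median; the margin tells how well the one level can stand in for the other in this class, not how accurate either is. For this step the rule yields -47.2 kcal/mol plus 5.8 kcal/mol, that is -41.4 kcal/mol, against -41.7 kcal/mol at B3LYP-D3(BJ)/def2-TZVP; the difference, 0.3 kcal/mol, is inside the margin; taken over unchanged, the value at B3LYP-D3(BJ)/def2-SVP would lie 5.5 kcal/mol from the one at B3LYP-D3(BJ)/def2-TZVP.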